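`C[C:4]([CH3:6])=[C:5](C)[N-:9][N+:3]#[C:2]c1ccc([N+](=O)[O-])cc1`

Which of the bonds H6-C2 and H6-C6 has to be made, and which broken, in `C[C:4]([CH3:6])=[C:5](C)[N-:9][N+:3]#[C:2]c1ccc([N+](=O)[O-])cc1>>C[C:4](=[CH2:6])/[C:5](C)=[N:9]\[N:3]=[CH:2]\c1ccc([N+](=O)[O-])cc1`? H6-C2 forms and H6-C6 breaks. The step drawn here, read from left to right, is a [1,6] shift of hydrogen from a methyl group, cis to the dipole on the far carbon of the vinyl group, to the nitrile carbon of an N-vinyl nitrile imine, giving an azine. This shift is one of two rival steps of this nitrile imine, and this calculation does not show it to beat the other, ring closure to a 4H-pyrazole.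

Where does the hydrogen start? H6 is one of the three hydrogens on C6, a methyl carbon bonded to C4. C4 bears a second methyl group and stands in a double bond to C5. C5 bears a methyl group of its own and is bonded to N9, which carries the formal negative charge. N9 is bonded to N3, which carries the formal positive charge and a triple bond to C2.

What sits at the carbon that receives it? In the reactant, C2 bears no hydrogen. Its one further neighbour is a carbon of a benzene ring, and a nitro group stands para to that carbon.

What is new in the product? C2 bears the former H6 beside the aryl ring, and N3-C2 drops to a double bond. C6 is a methylene end: C6-C4 rises to a double bond, C4-C5 drops to a single bond, and C5-N9 rises to a double bond. Both formal charges are gone.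

Gas phase, electronic energies, barriers from the reactant at its lowest located minimum; the geometries come from B3LYP-D3(BJ)/def2-SVP.

Between M06-2X/def2-TZVP and ωB97M-V/def2-TZVP this step's barrier moves by -4.1 kcal/mol: from 27.6 kcal/mol to 23.5 kcal/mol. The class's own record, 99 steps computed alike: a median move of -1.9 kcal/mol, eight of ten from -3.8 kcal/mol to -1.4 kcal/mol: this step lies under the lower end of that span. The class's median added to the barrier at M06-2X/def2-TZVP estimates the barrier at ωB97M-V/def2-TZVP for a next step computed alike, 1.9 kcal/mol being the allowance: for eight of ten or more of the counted steps the allowance was enough. Taken as it is, this step's barrier at M06-2X/def2-TZVP misses the one at ωB97M-V/def2-TZVP by 4.1 kcal/mol; once the median is added the distance is 2.2 kcal/mol (the sum: 25.7 kcal/mol): outside the allowance. This step is itself among the 99 steps counted.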